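`N#CC[N:9]=[N+:1]=[N-:5].COC(=O)O[CH:8]=[C:2](C)C`

On the alkene `COC(=O)O[CH:8]=[C:2](C)C`, C8 carries a hydrogen and the oxygen of a methyl carbonate group, and C2 carries two methyl groups. On the azide, N9 carries a methylene group, N1 sits in the middle of the chain and N5 is its end. In `N#CCN=[N+]=[N-]` that methylene bears a cyano group, and in `COCN=[N+]=[N-]` it bears a methoxy group. Nothing else differs between the two reactions, the first of which is drawn as `N#CC[N:9]=[N+:1]=[N-:5].COC(=O)O[CH:8]=[C:2](C)C>>COC(=O)O[C@@H:8]1[N:9](CC#N)[N:1]=[N:5][C:2]1(C)C`. N9-C8 forms and N5-C2 forms, so a five-membered ring closes, with N1 and N5 joined by a double bond in the product.

What does the change touch? The varied group stands on N9, an atom that gains a bond. Its cyano or methoxy end sits one carbon further off, outside the ring that closes.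

What should that do to the barrier? The forecaster reasoned that the oxygen on C8 would make the alkene electron-rich. The forecaster expected the decisive interaction to run from the filled alkene orbital into the empty azide orbital. A cyano group should pull density through the methylene and should bring that empty orbital down, strengthening the interaction. A methoxy group would withdraw only weakly, and its lone pair might feed some density back toward the azide. The forecaster reasoned that the saturated carbon would temper the gap between the members. The forecaster expected the cyanomethyl member to have the lower barrier.

Unless something else is named, an energy here is an electronic energy at ωB97M-V/def2-TZVP on geometries from B3LYP-D3(BJ)/def2-SVP in the gas phase and a barrier is counted from the separated molecules. On the ordering of the two members, the blind forecast that the cyanomethyl member would have the lower barrier holds: the barrier in electronic energy above the separated molecules at ωB97M-V/def2-TZVP//B3LYP-D3(BJ)/def2-SVP in the gas phase for the methoxymethyl member, 19.7 kcal/mol, is higher than that for the cyanomethyl member, 16.2 kcal/mol. The blind forecast of 2.0 kcal/mol for the gap by which the cyanomethyl member would lie below the other, both barriers taken in electronic energy above the separated molecules at ωB97M-V/def2-TZVP//B3LYP-D3(BJ)/def2-SVP in the gas phase, came out 1.5 kcal/mol too small, which counts as a hit. In the calculation, the barrier in electronic energy above the separated molecules at ωB97M-V/def2-TZVP//B3LYP-D3(BJ)/def2-SVP in the gas phase of the methoxymethyl member lies 3.5 kcal/mol above that of the cyanomethyl member.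

What do the two transition states look like? In each member the reacting atoms form a ring of five atoms. The bond to ask about next is N9-C8, which forms at the nitrogen bearing the varied group. N5-C2 comes then, forming at the end of the azide and at the carbon with the two methyl groups. Charges are IAO charges and bond orders are Wiberg bond orders in the IAO basis, at B3LYP-D3(BJ)/def2-SVP. For both new bonds and their four end atoms, the two members are about the same in the share of its change in bond order that N9-C8 has made, the share of its change in bond order that N5-C2 has made, the charge on N9, the charge on N5, the charge on C8 and the charge on C2, all at the transition state.

Where on the path do the saddle points lie? The transition state is early in both members.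

And where does the step end? The reaction energy in electronic energy between the separate, relaxed molecules of the two sides at ωB97M-V/def2-TZVP//B3LYP-D3(BJ)/def2-SVP in the gas phase for the cyanomethyl member, -39.6 kcal/mol, and that for the methoxymethyl member, -39.3 kcal/mol, are about the same.

What remains is one further pair of barriers: the barrier in electronic energy above the separated molecules at B3LYP-D3(BJ)/def2-SVP in the gas phase for the cyanomethyl member, 8.7 kcal/mol, is lower than that for the methoxymethyl member, 12.5 kcal/mol.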